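`CC[C:5]#[N+:8][CH2-:3].COC[C:7]#[CH:1]>>CC[C:5]1=[N:8][CH2:3][CH:1]=[C:7]1COC`

`[CH:5]#[N+:8][CH2-:3].COC[C:7]#[CH:1]>>COC[C:7]1=[CH:1][CH2:3][N:8]=[CH:5]1`

Each of the two reactions drawn here, read from left to right, is a 1,3-dipolar cycloaddition of a nitrile ylide to an alkyne.

The two structures differ at one position: C5 of the nitrile ylide carries an ethyl group in the ethyl member and a hydrogen atom in the hydrogen member. The reacting chain of the ylide runs from C5 through N8 to C3. C5 is triple-bonded to N8, which bears the formal positive charge, and C3 is a methylene carbon with the formal negative charge. The alkyne is the same molecule in both members: a terminal alkyne whose C1 carries a hydrogen atom and whose C7 carries a methoxymethyl group. In both reactions two bonds form, C5-C7 and C3-C1, and no bond breaks. C7-C1, a triple bond in the alkyne, is drawn as a double bond in the product, and the carbon-nitrogen triple bond of the ylide is also drawn as a double bond there. The changed group sits directly on an atom that gains a bond, at the end of the ylide opposite the methylene carbon. Each product is a neutral five-membered ring with one nitrogen atom, a carbon-nitrogen double bond and a carbon-carbon double bond. The varied group and the methoxymethyl group stand on neighbouring ring carbons.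

A barrier means, for both members, the height above the separated molecules; no lower barrier is named where the two lie within 1.0 kcal/mol; the kind of energy and the level stay the same throughout: electronic energy, at B3LYP-D3(BJ)/def2-SVP; no structure is optimised anew in the solvent model: the geometries are the gas-phase ones. In the gas phase, the ethyl member has a barrier of 3.2 kcal/mol and the hydrogen member one of 4.7 kcal/mol: the ethyl member has the lower barrier, by 1.5 kcal/mol. The barriers in a conductor-like polarizable continuum model of toluene are 3.9 kcal/mol for the ethyl member and 5.7 kcal/mol for the hydrogen member: the two lie 1.8 kcal/mol apart, and the ethyl member has the lower barrier. The ethyl member's barrier moves by +0.7 kcal/mol from the gas phase to the conductor-like model of toluene, the hydrogen member's by +1.0 kcal/mol; with its sign, as the hydrogen member's barrier less the ethyl member's, the gap reads +1.5 kcal/mol and then +1.8 kcal/mol: a move of 0.3 kcal/mol. With 242 pairs of 245 reactions of this class counted, the median size of a barrier's move is 1.0 kcal/mol, that of a gap's move 0.2 kcal/mol; 0.5 kcal/mol or less is the move of eight gaps in ten; taken over the 167 pairs whose gap is called in the gas phase: the same order in the conductor-like model of toluene in 159, the other order in none, too close to call in 8; the class's count takes in this pair too. When a further pair of the class is taken up, the gap in the gas phase carries over to the conductor-like model of toluene as it is, within 0.5 kcal/mol in eight cases of ten; a single barrier is another matter: its median move, 1.0 kcal/mol, is at least twice the gap's, 0.2 kcal/mol; the 0.5 kcal/mol comes from the spread of the gaps' moves and says nothing of the error of the continuum model. This pair's own move of the gap, 0.3 kcal/mol, lies within the 0.5 kcal/mol that covers eight cases of ten; the ethyl member has the lower barrier in the gas phase and in the conductor-like model of toluene alike: the order holds.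

How often such an estimate holds was counted on some computed cases of the class; for further cases it may hold less often.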